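Which bonds change in the step `C/[N+:1]([CH2-:9])=[CH:6]\C#N.CN(C)[CH:8]=[CH2:2]>>CN(C)[C@H:8]1[CH2:9][N:1](C)[C@H:6](C#N)[CH2:2]1`, what stands on each reacting atom, and how high is its barrier?

In the azomethine ylide, the central atom is N1, a nitrogen with a positive formal charge that also carries a methyl group. On one side N1 is joined to C9, a methylene carbon with a negative formal charge and no substituent. On its other side N1 is joined by a double bond to C6, which bears one hydrogen and a cyano group. The cyano group sits directly on one end of the ylide, and the other end, C9, carries none. In the alkene, C8 bears one hydrogen and a dimethylamino group, whose nitrogen is bonded straight to C8, and C2 is an unsubstituted methylene end.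

As drawn, from left to right, this step is a 1,3-dipolar cycloaddition of an azomethine ylide to an alkene.

The ylide contributes three atoms, C9, N1 and C6, and the alkene contributes two, C8 and C2. Two bonds form: C6-C2 joins the cyano-bearing end of the ylide to the methylene end of the alkene, and C9-C8 joins the methylene end of the ylide to the amino-bearing carbon of the alkene. The C2-C8 double bond drops to a single bond, and so does the N1-C6 double bond.

The product is a five-membered ring of four carbons and one nitrogen. Its nitrogen is neutral and bears the methyl group, with the cyano group and the dimethylamino group on ring carbons separated by a methylene group. Both of these substituted carbons are stereocentres as drawn.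

Geometries from B3LYP-D3(BJ)/def2-SVP; on them electronic energies in the gas phase, barriers from the separated molecules. This step's barrier reads 8.4 kcal/mol at M06-2X/def2-TZVP and 8.1 kcal/mol at ωB97M-V/def2-TZVP, a move by -0.3 kcal/mol. The class's own record, 61 steps computed alike: a median move of -0.3 kcal/mol, eight of ten from -0.7 kcal/mol to 0.0 kcal/mol: this step lies inside that span. A small median move, -0.3 kcal/mol: what counts on a next step of this class computed alike is the allowance, 0.4 kcal/mol around the barrier at M06-2X/def2-TZVP with the median added: it held in eight of ten or more of these steps. On this step itself 8.4 kcal/mol with the median added gives 8.1 kcal/mol, 0.0 kcal/mol from the 8.1 kcal/mol at ωB97M-V/def2-TZVP: within that allowance; with nothing added the two barriers lie 0.3 kcal/mol apart; this step is one of the 61 steps counted.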